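This case concerns two small imines, and the groups around the reacting atoms can be read directly from the drawing. In `C/[CH:3]=[N:4]/[CH2:9]C` a methyl group sits on C3, the carbon of the carbon-nitrogen double bond, while N4 carries an ethyl group whose methylene carbon, C9, bears H9. In `[H]/[N:1]=[CH:8]/C` a methyl group sits on C8, the double bond runs to N1, and N1 carries a hydrogen of its own. The step as drawn is `C/[CH:3]=[N:4]/[CH2:9]C.[H]/[N:1]=[CH:8]/C>>C[CH:8]([NH2:1])[CH:3](C)/[N:4]=[CH:9]\C`. The new bonds are C3-C8 and N1-H9, and C9-H9 breaks. C9-N4 rises to a double bond, while C3-N4 and C8-N1 each drop to a single bond. The reacting atoms form a ring of six atoms at the transition state, and the product, `C/[CH:9]=[N:4]\[CH:3](C)[CH:8](C)[NH2:1]`, carries an amino group on C8 and an imine on the neighbouring C3.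

The forecaster reasoned that the transfer of H9 would be the comparatively easy part, since N4 should weaken the carbon-hydrogen bond at C9 and N1 should accept the hydrogen well. The forecaster reasoned that joining C3 to C8 would be the harder part, since both imine carbons would normally be electrophilic. The forecaster inferred its estimate of the barrier from the lack of a strong activating group on either partner. The forecaster expected C3-C8 to lead, with H9 still mostly on C9 at the saddle point and migrating mainly behind it. The transition state should sit roughly midway along the path, and the path should run through one concerted stage.

What follows is electronic energy at B3LYP-D3(BJ)/def2-SVP in the gas phase wherever nothing else is named, with each barrier counted from the complex of the two partners. By bond order is meant the Wiberg bond order in the IAO basis, by charge the IAO charge. The bonds to watch are C3-C8, N1-H9 and C9-H9: at 1% of the stretch of the path in which the bonds change the electronic energy at B3LYP-D3(BJ)/def2-SVP in the gas phase is 9.1 kcal/mol above the complex of the two partners, with C3-C8 at 2.65 Å (bond order 0.03), N1-H9 at 1.96 Å (0.05), C9-H9 at 1.11 Å (0.87).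

Where does the transition state lie? The transition state lies at 42% of the stretch of the path in which the bonds change. The blind forecast that the transition state would be central holds: judged by how far the bond changes have come, the transition state is central. The calculation finds a 29.0 kcal/mol barrier in electronic energy above the complex of the two partners at B3LYP-D3(BJ)/def2-SVP in the gas phase. Beside it stands a 37.2 kcal/mol barrier in electronic energy above the complex of the two partners at ωB97M-V/def2-TZVP//B3LYP-D3(BJ)/def2-SVP in the gas phase. The blind forecast of 34.0 kcal/mol for the barrier in electronic energy above the complex of the two partners at B3LYP-D3(BJ)/def2-SVP in the gas phase was 5.0 kcal/mol too high.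

Do the bonds change together or one after the other? C9-H9 reaches half of its change at 39% of the stretch of the path in which the bonds change, N1-H9 reaches half of its change at 40% of that stretch, and C3-C8 reaches half of its change at 55% of that stretch. At the transition state, C9-H9 is further along than C3-C8, and at the transition state, C3-C8 is less advanced than N1-H9. The sequence: the blind forecast that C3-C8 would change before C9-H9 along the path has the numbers leaning against it: they put C9-H9 ahead, though not by enough on every measure for a firm call. As for the shape of the profile, the forecast that the path would run in one stage holds: the path runs in one stage.

The bonds to read again are C3-C8, N1-H9 and C9-H9: at 74% of the stretch of the path in which the bonds change the electronic energy at B3LYP-D3(BJ)/def2-SVP in the gas phase is 14.2 kcal/mol above the complex of the two partners, with C3-C8 at 2.08 Å (bond order 0.65), N1-H9 at 1.03 Å (0.87), C9-H9 at 2.02 Å (0.04). The point at 74% of that stretch is not the path's end: its energy stands 27.7 kcal/mol above the minimum at the product end of the path. Computed for the step is a reaction energy in electronic energy between the minima at the two ends of the path at B3LYP-D3(BJ)/def2-SVP in the gas phase that comes to -13.5 kcal/mol.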